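Which groups sit on or next to the reacting atoms of this step, `C[N:8](C)[C:7][CH2:1]Oc1ccccc1>>C[N:8](C)/[CH:7]=[CH:1]\Oc1ccccc1`?

The step drawn here, read from left to right, is a 1,2-shift of hydrogen in a singlet carbene.

What stands on the reactant side? The molecule `C[N:8](C)[C:7][CH2:1]Oc1ccccc1` has its carbene centre at C7, and that carbon carries two groups: a dimethylamino group, bound through N8, and the neighbouring carbon C1. C1 is a methylene carbon. It holds H1, a second hydrogen and a phenoxy group, bound through oxygen.

What stands on the product side? The molecule `C[N:8](C)/[CH:7]=[CH:1]\Oc1ccccc1` is an alkene built on C7 and C1, and it has no carbene centre. C7 bears the dimethylamino group and one hydrogen, the former H1. C1 bears the phenoxy group and one hydrogen. The alkene is drawn with these two groups cis to each other.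

Which bonds are new and which are gone? H1-C7 forms, and H1-C1 breaks: H1 passes from C1 to C7. C1-C7 rises to a double bond.

All energies are electronic energies in the gas phase; reaction energies are differences between the reactant and the product, each at its lowest located minimum; only the level of the energy changes: the geometries are those of B3LYP-D3(BJ)/def2-SVP.

At B3LYP-D3(BJ)/def2-SVP this step's reaction energy is -31.2 kcal/mol; at B3LYP-D3(BJ)/def2-TZVP it is -29.7 kcal/mol; that is a shift of +1.5 kcal/mol.

Over 117 counted steps of this class, the median shift is +1.5 kcal/mol and eight of ten fall between +0.7 kcal/mol and +2.2 kcal/mol; this step, one of those counted, lies inside that span.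

On a further step of the class, add 1.5 kcal/mol to its reaction energy at B3LYP-D3(BJ)/def2-SVP to estimate the one at B3LYP-D3(BJ)/def2-TZVP; the margin is 0.8 kcal/mol, as far as that span reaches from the median; such a margin covers the move from one level to the other and says nothing of the error left at the second.

Worked on this step, -31.2 kcal/mol plus 1.5 kcal/mol makes -29.7 kcal/mol: the value at B3LYP-D3(BJ)/def2-TZVP, to the tenth.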